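The forecaster's first thought on seeing `C=C[C:5]#[N+:9][O-:2].CS[C:6]1=[CH:3]C(=O)C=CC1=O>>C=C[C:5]1=[N:9][O:2][C@:6]2(SC)C(=O)C=CC(=O)[C@H:3]12` was that the groups on the six-membered ring would decide the timing of the new bonds. The step drawn here, read from left to right, is a 1,3-dipolar cycloaddition of a nitrile oxide to an alkene. Partner A is `C=C[C:5]#[N+:9][O-:2]`, which bears O2, C5 and N9, and partner B is `CS[C:6]1=[CH:3]C(=O)C=CC1=O`, which bears C3 and C6.

Before any reasoning about timing, read what the drawing gives you. Two bonds must form, C5-C3 and O2-C6, and they close a five-membered ring made of C3, C5, N9, O2 and C6. C3-C6 drops to a single bond, and C5-N9 drops from a triple to a double bond. C6 carries the methylthio group, C3 carries a hydrogen, and each of the two is joined to a carbonyl carbon. C5 carries the vinyl group.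

So which end of the new ring should close more readily? The forecaster reasoned that the methylthio group on C6 would push electron density through the double bond and make C3 the nucleophilic end. The forecaster judged that C5 would be the electrophilic end of partner A. It concluded that the main contact should therefore run between C3 and C5, and that C5-C3 should be considerably further along than O2-C6. The forecaster thought that C6 would end up fully substituted, and that this would delay O2-C6 further. The forecaster pictured a carbon-carbon distance clearly shorter than the oxygen-carbon distance.

And how hard should the step be? The forecaster argued that the polarity of the ring double bond would suit the polarity of partner A. It reasoned that the vinyl group should cost a little, and that the lost conjugation in the ring should add some cost too. The forecaster concluded that forming two sigma bonds should release enough energy to keep the transition state early, with long forming bonds.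

Now open the calculation and go to the saddle point, which you recognise by a single imaginary frequency of 398i cm-1. Where does the carbon pair stand? The optimised structure has a C5-C3 distance of 2.11 Å at the transition state. The forecast of 2.15 Å for C5-C3 came out 0.04 Å too long, which counts as a hit. And the other pair? On the oxygen side the structure has an O2-C6 distance of 2.42 Å. The forecast of 2.45 Å for O2-C6 came out 0.03 Å too long, which counts as a hit. For scale, compare a C5-C3 distance of 1.52 Å at the product end of the path and an O2-C6 distance of 1.45 Å.

Distances are one ruler, and electrons give you another. A word on terms: by bond order is meant the Wiberg bond order in the IAO basis, by charge the IAO charge, at B3LYP-D3(BJ)/def2-SVP. The new bonds stand at a bond order of 0.34 for C5-C3 at the transition state and a bond order of 0.16 for O2-C6. How far is that along the way? C5-C3 has made 35% of its change in bond order, and O2-C6 has made 17% of its change in bond order. The two forming bonds have made 26% of their change in bond order on average. The blind forecast that the transition state would be early holds: the transition state is early.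

What about the bonds already in place? At this point the structure shows a bond order of 2.02 for C5-N9 at the transition state, a bond order of 1.43 for C3-C6 and a bond order of 1.40 for N9-O2. Watch the motion itself: C5-C3 makes up 80% of the stretching of the two forming bonds in the imaginary mode, and O2-C6 makes up 20% of the stretching of the two forming bonds in the imaginary mode. Follow the whole path and you find this: the path runs in one stage, and along the path C5-C3 changes before O2-C6.

Which orbital pairing should you look at? The gap from the HOMO of partner A to the LUMO of partner B at B3LYP-D3(BJ)/def2-SVP, 3.1 eV, is smaller than the gap from the HOMO of partner B to the LUMO of partner A at B3LYP-D3(BJ)/def2-SVP, 5.0 eV.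

Energies come next: here the level is ωB97M-V/def2-TZVP//B3LYP-D3(BJ)/def2-SVP in the gas phase, energies are told in electronic energy and a barrier is measured from the separated molecules, save where something else is named. What does it cost to bend each molecule into shape? The electronic distortion energy of partner B at B3LYP-D3(BJ)/def2-SVP in the gas phase, 4.4 kcal/mol, is smaller than that of partner A, 19.9 kcal/mol. Against that cost stands an electronic interaction energy of -23.0 kcal/mol between the two distorted partners at the transition state at B3LYP-D3(BJ)/def2-SVP in the gas phase.

Where does the step end up? The two sides are separated by a reaction energy of -43.6 kcal/mol at ωB97M-V/def2-TZVP//B3LYP-D3(BJ)/def2-SVP in the gas phase, in electronic energy, between the separate, relaxed molecules of the two sides. And the climb, the question you started with? The calculation gives a 6.7 kcal/mol barrier at ωB97M-V/def2-TZVP//B3LYP-D3(BJ)/def2-SVP in the gas phase, in electronic energy, above the separated molecules. The blind forecast of 12.0 kcal/mol for the barrier in electronic energy above the separated molecules at ωB97M-V/def2-TZVP//B3LYP-D3(BJ)/def2-SVP in the gas phase came out 5.3 kcal/mol too high.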